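Here's the drawing to work from: `[OH:4][C@H:2]1[C@H:1]([c:6]2[nH]cc([n:7]2)-c2ccccc2)[O:8][CH2:10][C@H:3]([C@@H:11]1[OH:9])[OH:5]`. Start at the phenyl ring, which sits on the imidazole at the carbon bonded to N7. Walk through N7 to C6, then cross the C6-C1 bond into the saturated ring. From C1 that ring runs through C2, C11, C3, C10 and O8 and back to C1, with hydroxyl O4 on C2, hydroxyl O9 on C11, hydroxyl O5 on C3, and C10 a bare methylene. Those ring atoms, C2-C1-O8-C10-C3-C11, are the moving part. What happens here is a tetrahydropyran ring passing out of its chair. The chair is the one in which O4 on C2 is axial, C6 on C1 is axial, O5 on C3 is axial and O9 on C11 is axial. A chair with an axial group need not be the lower of the ring's two chairs. Both geometries and energies rest on OrbMol v2 (a neural network potential).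

The forecaster saw the crowded chair of an all-trans ring, with the axial groups on C1 and C11 on a shared face and those on C2 and C3 on the other, and reckoned these syn-diaxial pairs ought to carry a real energy cost. In the gas phase, though, the forecaster reasoned that the pairs were not purely repulsive: hydroxyl O9 on C11 could donate to the basic N7 of the imidazole, probably the strongest contact in the molecule, while O4 and O5 could bridge across the opposite face, leaving a start both strain-laden and held together by hydrogen bonds. Leaving the chair splayed those groups apart and relieved contact early, and the ring oxygen softened the torsions around C1 and C10, which suggested a barrier below that of a plain saturated ring. Against that, the forecaster weighed the eclipsing of bonds around C2 and C11 in the half-chair-like transition region and the stretching of the hydrogen bond to N7, although the imidazole could rotate about C1-C6 to keep some contact. The phenyl group, being remote, was left to simply follow. In the twist-boat the forecaster pictured the substituents as roughly isoclinal, the diaxial strain gone, and neighbouring hydroxyls forming a new chain of weaker hydrogen bonds that recovered much of the intrinsic twist penalty. The forecast therefore put the end only slightly above the start, with a barrier of moderate size.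

Now for the calculation. The potential approximates ωB97M-V/def2-TZVPD. A chair stands at the start and a twist-boat at the end. Barriers count from the starting form, as gas-phase electronic energy. The path carries a climb of 10.7 kcal/mol to the saddle point. A single initial conformer underlies the barrier. For the barrier the guess came to 7.0 kcal/mol, 3.7 kcal/mol too low. The end lies 7.3 kcal/mol above the start. On the end minus the start the forecaster offered 2.5 kcal/mol, which is 4.8 kcal/mol too low. The profile also holds a return barrier of 3.4 kcal/mol. In the chair the ring's puckering amplitude is 0.54 Å, at the transition state 0.54 Å, in the twist-boat 0.73 Å. A turn about C1-C6 comes with the motion. Other ways out of this chair, and the other chair, were not computed.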